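Notes to self, on this one step: `N#C/[CH:5]=[CH:9]/[CH:6]=[CH2:3].CC[CH:4]=[S:1]>>CC[C@H:4]1[CH2:3][CH:6]=[CH:9][C@H:5](C#N)[S:1]1`.

Bonds to make: C3-C4 and C5-S1. No bond is drawn as breaking outright. The rest is reshuffling: C4-S1 drops to a single bond, C3-C6 drops to a single bond, C9-C5 drops to a single bond, and C6-C9 rises to a double bond. Check the labels each time: C5 carries the cyano group, C4 carries the ethyl group, and C3 is the methylene end of the chain. In the product the six-membered ring runs S1, C4, C3, C6, C9, C5, with sulfur as its one heteroatom.

The step drawn here, read from left to right, is a hetero-Diels-Alder reaction of a diene with a thiocarbonyl compound.

Where the geometries come from matters for everything below. The saddle point and the minima on both sides were optimised at B3LYP-D3(BJ)/def2-SVP, and every other level is a single point on those geometries. At the saddle point the reacting atoms form a ring of six atoms, and the transition state is exo.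

Open questions for this saddle point. How high is the barrier? What does a change of basis set do to that number? What does a change of functional do to it? And what happens to the reaction energy across the same levels?

Convention for what comes next: unless something else is named, an energy here is an electronic energy at B3LYP-D3(BJ)/def2-SVP in the gas phase and a barrier is counted from the separated molecules.

Shifts go in my notes ahead of the values. Keeping the functional and changing the basis set, with B3LYP-D3(BJ)/def2-SVP as the reference, B3LYP-D3(BJ)/6-31G(d)//B3LYP-D3(BJ)/def2-SVP moves the barrier, counted from the separated molecules, by no more than 0.6 kcal/mol, in electronic energy in the gas phase: the two values count as about the same. Keeping the basis set and changing the functional, with B3LYP-D3(BJ)/def2-SVP as the reference, PBE0-D3(BJ)/def2-SVP//B3LYP-D3(BJ)/def2-SVP gives a barrier, counted from the separated molecules, that is 1.4 kcal/mol lower, in electronic energy in the gas phase.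

Now the values themselves, in that same order of levels. In the calculation, level after level on the same structures (the saddle point and the minima on both sides, from B3LYP-D3(BJ)/def2-SVP), the barrier in electronic energy above the separated molecules in the gas phase reads 6.3 kcal/mol at B3LYP-D3(BJ)/def2-SVP, 6.9 kcal/mol at B3LYP-D3(BJ)/6-31G(d) and 4.9 kcal/mol at PBE0-D3(BJ)/def2-SVP.

Then the other end of the path, with the product ring closed and both new bonds in place. What does the whole step come to? The geometry's own level yields a -36.4 kcal/mol reaction energy between the separate, relaxed molecules of the two sides, in electronic energy at B3LYP-D3(BJ)/def2-SVP in the gas phase. The single point with the other basis set yields a -34.5 kcal/mol reaction energy between the separate, relaxed molecules of the two sides, in electronic energy at B3LYP-D3(BJ)/6-31G(d)//B3LYP-D3(BJ)/def2-SVP in the gas phase. The single point with the other functional yields a -45.8 kcal/mol reaction energy between the separate, relaxed molecules of the two sides, in electronic energy at PBE0-D3(BJ)/def2-SVP//B3LYP-D3(BJ)/def2-SVP in the gas phase.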